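Notes to self on what "the barrier" of this cycloaddition means. Start with the drawn structures. The diene partner is `CO[C:4]1=[CH:6]C[CH:7]=[CH:3]1`, a five-membered ring with a methoxy group on C4. C4 is an inner carbon of the diene, C6 next to it is one end, and C7 is the other end, with C3 between C7 and C4. The other partner is `C[CH:8]=[O:9]`, whose carbonyl carbon C8 carries a methyl group and is double-bonded to O9. In the product `CO[C:4]1=[CH:3][C@@H:7]2C[C@H:6]1[O:9][C@@H:8]2C` two new bonds close a bridged ether: C7-C8 forms and C6-O9 forms. The double bonds C7-C3 and C4-C6 each drop to a single bond, C8-O9 drops to a single bond, and C3-C4 rises to a double bond that still bears the methoxy group. The reacting atoms make a ring of six at the transition state, and the approach is endo.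

What would one expect with no numbers at hand? The forecaster reasoned that the methoxy group should push electron density mainly onto C6. It thought that the carbonyl carbon would pair best with that end, whereas the carbon-carbon bond made here would get no help from the methoxy group. The forecaster judged that an aldehyde without any helping substituent should be a sluggish partner. A climb above that of an all-carbon cycloaddition of the parent ring was therefore expected. For the reaction energy, the forecaster argued that giving up the carbonyl double bond should be repaid only in part by the new carbon-oxygen bond of the bicycle. Some release of energy was expected, short of the all-carbon case.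

Convention before any energy: barriers are counted from the separated molecules; unless something else is named they are given in electronic energy, in the gas phase, at ωB97M-V/def2-TZVP//B3LYP-D3(BJ)/def2-SVP. With that fixed, the saddle point stands for a 24.8 kcal/mol barrier in electronic energy above the separated molecules at ωB97M-V/def2-TZVP//B3LYP-D3(BJ)/def2-SVP in the gas phase. On the height of the climb, the blind forecast of 28.0 kcal/mol for the barrier in electronic energy above the separated molecules at ωB97M-V/def2-TZVP//B3LYP-D3(BJ)/def2-SVP in the gas phase was 3.2 kcal/mol too high. The two sides of the step differ by a reaction energy of -11.3 kcal/mol in electronic energy between the separate, relaxed molecules of the two sides at ωB97M-V/def2-TZVP//B3LYP-D3(BJ)/def2-SVP in the gas phase. The blind forecast of -12.0 kcal/mol for the reaction energy in electronic energy between the separate, relaxed molecules of the two sides at ωB97M-V/def2-TZVP//B3LYP-D3(BJ)/def2-SVP in the gas phase was 0.7 kcal/mol too low, which counts as a hit.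

Next, the starting point of the count. The two partners form a complex on the way in, and from there the same saddle point means a 29.8 kcal/mol barrier in electronic energy above the complex of the two partners at ωB97M-V/def2-TZVP//B3LYP-D3(BJ)/def2-SVP in the gas phase. At the level of the geometry, counted from the complex of the two partners the barrier in electronic energy at B3LYP-D3(BJ)/def2-SVP in the gas phase is 7.0 kcal/mol higher than counted from the separated molecules. The depth of the complex is no sharp number here: in a double-zeta basis close partners borrow each other's basis functions, and that lowers both the complex and the transition state by a few kcal/mol against the separated molecules.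

Then the level of theory: keeping the structures of the saddle point and of the minima on both sides as B3LYP-D3(BJ)/def2-SVP gave them, the barrier in electronic energy above the separated molecules in the gas phase is 20.5 kcal/mol at B3LYP-D3(BJ)/def2-SVP, 24.2 kcal/mol at M06-2X/6-311+G(d,p), 17.6 kcal/mol at PBE0-D3(BJ)/def2-SVP, 20.3 kcal/mol at PBE0-D3(BJ)/def2-TZVP and 24.8 kcal/mol at ωB97M-V/def2-TZVP. As a shift against the geometry's own level, going from B3LYP-D3(BJ)/def2-SVP to M06-2X/6-311+G(d,p)//B3LYP-D3(BJ)/def2-SVP, in electronic energy in the gas phase, raises the barrier, counted from the separated molecules, by 3.7 kcal/mol. Staying in the small basis, going from B3LYP-D3(BJ)/def2-SVP to PBE0-D3(BJ)/def2-SVP//B3LYP-D3(BJ)/def2-SVP, in electronic energy in the gas phase, lowers the barrier, counted from the separated molecules, by 2.9 kcal/mol. With the same functional in the triple-zeta basis, going from B3LYP-D3(BJ)/def2-SVP to PBE0-D3(BJ)/def2-TZVP//B3LYP-D3(BJ)/def2-SVP, in electronic energy in the gas phase, moves the barrier, counted from the separated molecules, by 0.2 kcal/mol, which counts as about the same.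

The medium comes at the end of these notes. For acetonitrile, going from the gas phase to a conductor-like polarizable continuum model of acetonitrile at B3LYP-D3(BJ)/def2-SVP, in electronic energy, moves the barrier, counted from the separated molecules, by 0.9 kcal/mol, which counts as about the same, while going from the gas phase to the SMD (solvation model based on density) continuum model of acetonitrile at B3LYP-D3(BJ)/def2-SVP, in electronic energy, raises the barrier, counted from the separated molecules, by 1.5 kcal/mol. For toluene, going from the gas phase to a conductor-like polarizable continuum model of toluene at B3LYP-D3(BJ)/def2-SVP, in electronic energy, moves the barrier, counted from the separated molecules, by 0.5 kcal/mol, which counts as about the same, and going from the gas phase to the SMD (solvation model based on density) continuum model of toluene at B3LYP-D3(BJ)/def2-SVP, in electronic energy, raises the barrier, counted from the separated molecules, by 1.3 kcal/mol.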